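The phenyl member: `CO[C:2]([O:1][CH2:9][C:6](c1ccccc1)=[CH2:4])=[S:3]>>CO[C:2](=[O:1])[S:3][CH2:4][C:6](c1ccccc1)=[CH2:9]`

The trimethylsilyl member: `CO[C:2]([O:1][CH2:9][C:6]([Si](C)(C)C)=[CH2:4])=[S:3]>>CO[C:2](=[O:1])[S:3][CH2:4][C:6]([Si](C)(C)C)=[CH2:9]`

One class holds both reactions shown: taken from left to right as drawn, either one is a [3,3] rearrangement of an O-allylic thiono compound to the S-allylic thiolo compound, drawn as one step.

Same frame in the phenyl member and the trimethylsilyl member: a methoxy group on C2, and a chain of three carbons, C9, C6 and C4, with one group on its middle atom C6. Each left-hand side is one molecule, the thiono compound, and each right-hand side is one molecule, its thiolo isomer, with O1 and S3 both on C2. Note for later, good for both members: the right-hand side has S3-C4, a bond absent on the left-hand side, and O1-C9 is gone. C2-O1 and C9-C6 are double on the right-hand side and single on the left. S3-C2 and C6-C4 are double on the left-hand side and single on the right. C4 is the terminal methylene on the left-hand side and carries sulfur on the right; C9 carries oxygen on the left-hand side and is the terminal methylene on the right. The one changed group is the one on C6: a phenyl ring in the phenyl member, a trimethylsilyl group, attached through silicon, in the trimethylsilyl member. It stands on C6 on both sides, directly on an atom whose bonds change, and its attached atom is two bonds from C4 and from C9.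

The level B3LYP-D3(BJ)/def2-SVP and the gas phase are common to the four reaction energies; which member has the lower, that is the more negative, reaction energy is said only for differences above 1.0 kcal/mol; right-hand side less left-hand side, taken between the reactant and the product, each at its lowest located minimum: that is either member's reaction energy; the same structures, optimised at B3LYP-D3(BJ)/def2-SVP, are used for both kinds of energy, and the harmonic frequencies come from that level; in the free energies the temperature is 298.15 K and each molecule is an ideal gas at 1 atm.

In electronic energy the phenyl member shows a reaction energy of -15.0 kcal/mol, the trimethylsilyl member one of -14.2 kcal/mol; with a difference of 0.8 kcal/mol no lower member is named.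

Taken in free energy, the reaction energy is -15.7 kcal/mol in the phenyl member's case and -14.0 kcal/mol in the trimethylsilyl member's; the two differ by 1.7 kcal/mol, with the phenyl member the lower.

The difference, the trimethylsilyl member's reaction energy less the phenyl member's, is itself a reaction energy: that of a formal exchange, the trimethylsilyl member's reaction run forwards and the phenyl member's run backwards.

The step from electronic energy to free energy changes the reaction energy of the phenyl member by -0.7 kcal/mol and that of the trimethylsilyl member by +0.2 kcal/mol; the difference was +0.8 kcal/mol and becomes +1.7 kcal/mol: a change of 0.9 kcal/mol.

For this class the count runs over 143 pairs, which draw on 121 reactions: the median sizes are 0.8 kcal/mol for the shift of a reaction energy and 0.5 kcal/mol for the change of a difference; in eight pairs out of ten the change stays at 1.2 kcal/mol or less; for the 64 pairs that can be ranked in electronic energy, the ranking in free energy is the same in 47, reversed in 1 and too close to call in 16; this pair was itself counted.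

If the pair is a new one of this class, no correction is applied: the difference in electronic energy is taken over in free energy, and eight times out of ten that misses by 1.2 kcal/mol or less; the lower member stays the lower in 47 of 64 pairs that can be ranked; the 0.5 kcal/mol of a difference compares with 0.8 kcal/mol for a reaction energy on its own: larger, though not double; what is measured is the change of the kind of energy, not the error of the harmonic treatment.

This pair's own difference changes by 0.9 kcal/mol between the two settings, within the rule's 1.2 kcal/mol; no ranking can be given in electronic energy; in free energy the phenyl member is the lower.

How often such an estimate holds was counted on some computed cases of the class; for further cases it may hold less often.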